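`[H]/[N:10]=[CH:8]/[CH2:7][CH:5]=C.C[OH:3]>>C=[CH:5][CH:8]([NH2:10])[CH2:7][O:3]C` is the first reaction, and I start by placing its named atoms. N10 is the imine nitrogen and carries its own hydrogen. C8 is the imine carbon, double-bonded to N10. C7 is the methylene carbon next door, joined to C8 on one side and to C5 on the other. C5 is the inner carbon of the vinyl group, with a methylene end beyond it. In methanol, O3 is the hydroxyl oxygen, which also holds the methyl group, and H3 is the hydroxyl hydrogen.

`[H]/[N:13]=[CH:4]/C=C.C[O:2][CH3:11]>>C=C[CH:4]([NH:13][CH3:11])[O:2]C` is the second reaction. N13 is an imine nitrogen with its own hydrogen, and C4 is the imine carbon, joined straight to a vinyl group. O2 is the oxygen of dimethyl ether, and C11 is one of its two methyl carbons. The other methyl group stays on O2 from start to end.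

I read a scheme by tracking where each atom goes, and the first reaction takes some tracking. Three bonds form and two break. C7-O3 forms, and the old methylene carbon now bears a methoxy group. C7-C5 breaks and C8-C5 forms: the vinyl group has moved over by one carbon along the chain. O3-H3 breaks, N10-H3 forms, and C8-N10 drops to a single bond. C7 keeps its two hydrogens and stays joined to C8, and the methyl group stays on O3. The atoms C8, C5, C7, O3, H3 and N10 make up a ring of six atoms at the transition state. What stands at the end is an open chain in which C8 carries the vinyl group, the amine group on N10, and C7 with its methoxy group. The imine is gone, a primary amine stands in its place, and an ether oxygen sits in a chain that had none at the start.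

The second reaction is a matter of two bonds forming and one breaking. C11-O2 breaks and C11-N13 forms: the methyl group has gone from oxygen to nitrogen. O2-C4 forms, and C4-N13 drops to a single bond. The vinyl group stays where it was, on C4. The atoms C4, N13, C11 and O2 make up a ring of four atoms at the transition state. At the end C4 holds the vinyl group, a methoxy group through O2, and N13, and N13 carries the methyl group and its hydrogen. The imine is gone here too, and a carbon bearing both oxygen and nitrogen stands in its place.

Where do the two drawings meet? Each starts from an imine with a hydrogen on nitrogen and a vinyl group in the molecule, and each brings in a simple oxygen compound with a methyl group on oxygen. In each product the old imine double bond is a single bond, the oxygen is bonded to two carbons, and the vinyl group sits on the carbon that bears nitrogen. Neither drawing carries a formal charge.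

The differences are just as plain. The atom that travels from oxygen to nitrogen in the first reaction is a hydrogen. In the second reaction, the atom making that trip is a methyl carbon. The first reaction also shifts a carbon-carbon bond, while the second leaves its carbon-carbon bonds as they are. The oxygen of the first reaction lands on the methylene carbon next to the imine carbon, and the oxygen of the second reaction lands on the imine carbon itself. The imine of the first reaction has four carbons in its chain, that of the second has three. One nitrogen finishes with two hydrogens, the other with a hydrogen and a methyl group.

Set next to each other, one or more of the bonds that form or break in the first reaction end at a hydrogen atom, in the second reaction none does; both start from two molecules and end as one; the two are paired because their electronic barriers lie within 5.0 kcal/mol, their heavy atoms within three, they share no molecule and are not of one class.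

The hydrogens in both drawings sit on the carbons, on the imine nitrogens and, in methanol, on the oxygen.

Each barrier is counted from the separated molecules; all stand at ωB97M-V/def2-TZVP on geometries from B3LYP-D3(BJ)/def2-SVP in the gas phase. Temperature 298.15 K; zero-point and thermal terms from a frequency calculation at B3LYP-D3(BJ)/def2-SVP.

The barrier of the first reaction, kind by kind, in kcal/mol: 75.1 (electronic energy), 73.1 (with zero-point energy), 72.5 (enthalpy), 84.5 (free energy, harmonic, 1 atm), 82.8 (free energy, low modes after Grimme, 1 M).

The second reaction's barrier in kcal/mol: electronic energy 77.2; with zero-point energy 76.7; enthalpy 76.3; free energy (harmonic, 1 atm) 87.7; free energy (low modes after Grimme, 1 M) 86.1.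

From 1 atm to 1 M both free-energy barriers fall by 1.9 kcal/mol at 298.15 K (RT ln 24.46): in each reaction two molecules become one saddle point. Apart from the standard state, the last step moves the first reaction's barrier by about +0.1 and the second's by about +0.3 kcal/mol: the low modes' treatment after Grimme.

The second reaction's barrier is the higher in both: by 2.1 kcal/mol in electronic energy and by 3.3 kcal/mol in free energy (low modes after Grimme, 1 M), a gap wider by 1.2 kcal/mol. Zero-point energy gives -1.5, the step to enthalpy -0.2, the step to free energy +0.6 and the last step -0.1 kcal/mol to the first reaction's barrier less the second's; a plus raises the first reaction's barrier against the second's. Of the four steps zero-point energy moves the gap most; that step leads in 57 of every 100 pairs of this kind (a hydrogen at the changing bonds in one reaction alone; both from two molecules to one) chosen as this one is, computed alike, in which one step leads at all; zero-point energy and the step to free energy pull against each other. Adding zero-point energy moves the first reaction's barrier by -2.0 and the second reaction's by -0.5 kcal/mol: the first reaction's step is the lower.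

O3-H3 sits in the hydroxyl group of methanol, and H3 ends up on N10 in the amine group of the product.

As drawn, the first reaction starts with eleven bonds to hydrogen, the second with eleven. The first reaction has eleven modes above 2,500 cm-1 in the two separate molecules and ten at the saddle point; the second has eleven and eleven; in both the first count equals the number of bonds to hydrogen atoms; O3-H3, the one bond to hydrogen that breaks in the first reaction, stands beside one such mode that is missing at its saddle point; the second reaction has no bond to hydrogen that breaks and keeps every such mode. The first reaction's zero-point step has -5.3 from the modes above 2,500 cm-1 and +3.3 kcal/mol from all other modes together, the second's +0.9 and -1.4 kcal/mol: the part of the modes above 2,500 cm-1 is the lower in the first reaction. As in 67 of 100 pairs of this kind, the reaction with a hydrogen among the atoms whose bonds form or break has the lower zero-point step; this share is counted over all pairs of the kind, and asks only which zero-point step is the lower. The modes above 2,500 cm-1 are the stretches of the bonds to hydrogen; in the first reaction the hydrogen whose bond breaks has no such stretch at the saddle point, and that stretch's zero-point energy comes off the barrier; the modes above 2,500 cm-1 put 6.2 kcal/mol between the two zero-point steps, and all other modes together close 4.7 kcal/mol of that gap again.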